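Start with what is drawn, since a chemist would sketch both reactions before anything else. The hydrogen member is `[CH2:6]=[CH:1][CH:5]=[CH2:2].FC(F)[CH:8]=[O:3]>>FC(F)[C@@H:8]1[CH2:6][CH:1]=[CH:5][CH2:2][O:3]1`, and the methylthio member is `CS/[CH:2]=[CH:5]/[CH:1]=[CH2:6].FC(F)[CH:8]=[O:3]>>CS[C@@H:2]1[CH:5]=[CH:1][CH2:6][C@H:8](C(F)F)[O:3]1`. In both, the aldehyde carbon C8 carries a difluoromethyl group and O3 is its carbonyl oxygen. Two bonds form, C6-C8 and C2-O3, and they close a six-membered ring. In the drawn product, C1-C5 rises to a double bond, while C6-C1, C5-C2 and C8-O3 each drop to a single bond.

The one change sits on C2, which carries a hydrogen in one member and a methylthio group in the other. That puts the group directly on an atom that gains a bond. In the methylthio product, the sulfur and the ring oxygen O3 both sit on C2.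

The forecaster reasoned that the difluoromethyl group would pull electrons out of the carbonyl, and it thought that anything feeding the diene should lower the barrier. A sulfur lone pair on C2 should push electrons into the diene and concentrate them on C6, the carbon that bonds to C8. The sulfur should also steady the positive charge expected on C2 as O3 closes onto it. The forecaster concluded that the methylthio member would have the lower barrier, and it guessed a figure for the gap.

Energies are given in electronic energy at ωB97M-V/def2-TZVP//B3LYP-D3(BJ)/def2-SVP in the gas phase and a barrier is counted from the separated molecules, unless something else is named. The blind forecast that the methylthio member would have the lower barrier holds: the barrier in electronic energy above the separated molecules at ωB97M-V/def2-TZVP//B3LYP-D3(BJ)/def2-SVP in the gas phase for the hydrogen member, 19.5 kcal/mol, is higher than that for the methylthio member, 13.2 kcal/mol. On the size of the effect, the blind forecast of 4.0 kcal/mol for the gap by which the methylthio member would lie below the other, both barriers taken in electronic energy above the separated molecules at ωB97M-V/def2-TZVP//B3LYP-D3(BJ)/def2-SVP in the gas phase, came out 2.3 kcal/mol too small. In the calculation, the barrier in electronic energy above the separated molecules at ωB97M-V/def2-TZVP//B3LYP-D3(BJ)/def2-SVP in the gas phase of the methylthio member lies 6.3 kcal/mol below that of the hydrogen member.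

Now the two transition states. The methylthio group stands on C2. The bond to ask about next is C2-O3, and here C2-O3 at the transition state of the hydrogen member, 2.10 Å, is shorter than that bond at the transition state of the methylthio member, 2.30 Å. At the other end of the diene, C6-C8 at the transition state of the methylthio member, 1.93 Å, is shorter than that bond at the transition state of the hydrogen member, 2.03 Å.

Distances are one measure, and bond orders are another. By bond order is meant the Wiberg bond order in the IAO basis, at B3LYP-D3(BJ)/def2-SVP. Taking the two forming bonds as a pair, the mean share of their change in bond order that the two forming bonds have made at the transition state of the hydrogen member, 39%, and that at the transition state of the methylthio member, 36%, are about the same. Within the methylthio member itself, at the transition state of the methylthio member, C6-C8 is further along than C2-O3. On how evenly the two bonds change, the synchronicity at the transition state of the hydrogen member, 0.82, is larger than that at the transition state of the methylthio member, 0.56. For the position along the path, the transition state is early in both members.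

At the product end, the reaction energy in electronic energy between the separate, relaxed molecules of the two sides at ωB97M-V/def2-TZVP//B3LYP-D3(BJ)/def2-SVP in the gas phase for the hydrogen member, -33.9 kcal/mol, and that for the methylthio member, -34.3 kcal/mol, are about the same. Beside these stands a further pair of barriers: the barrier in electronic energy above the separated molecules at B3LYP-D3(BJ)/def2-SVP in the gas phase for the methylthio member, 7.0 kcal/mol, is lower than that for the hydrogen member, 13.8 kcal/mol.

Does the C2-O3 distance at the transition state go along with the barrier?

In this pair the lower barrier in electronic energy above the separated molecules at ωB97M-V/def2-TZVP//B3LYP-D3(BJ)/def2-SVP in the gas phase goes with the longer C2-O3 distance at the transition state.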